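What sits on the reacting atoms, as drawn? Take the fluoro member: `C[C:8](=[CH2:1])[C:4](F)=[CH2:2].FC[CH:9]=[O:7]>>C[C:8]1=[C:4](F)[CH2:2][O:7][C@H:9](CF)[CH2:1]1`. The diene `[CH2:1]=[C:8](C)[C:4](=[CH2:2])F` carries a methyl group on C8 and a fluorine on C4, and its two ends, C1 and C2, are methylene carbons. The aldehyde `[O:7]=[CH:9]CF` bears a hydrogen on C9, and beside C9 stands a methylene carbon that holds the fluorine. Two bonds must form, C1-C9 and C2-O7, and a ring of six atoms closes. C9-O7, C1-C8 and C2-C4 each drop to a single bond, and C8-C4 rises to a double bond.

What differs from member to member? The diene stays the same in all four. The change lies in the aldehyde, on the methylene carbon beside C9. The 4-bromophenyl member has `[O:7]=[CH:9]Cc1ccc(Br)cc1`, the ethoxy member has `CCOC[CH:9]=[O:7]`, and the 3-chlorophenyl member has `[O:7]=[CH:9]Cc1cccc(Cl)c1`. Sorted by the atom attached to that methylene carbon, the fluoro and ethoxy members put fluorine and oxygen there, while the 4-bromophenyl and 3-chlorophenyl members put a ring carbon there, with bromine para and chlorine meta to that link. In every member one saturated carbon stands between the varied group and C9.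

What could be guessed from this alone? The forecaster reasoned that the diene would be the electron-rich partner and the carbonyl the electron-poor one. It reasoned that any drain of electron density from C9 and O7 would lower the barrier. The forecaster expected that the fluoro member would have the lowest barrier, with fluorine the strongest inductive acceptor of the set. The ethoxy member should come next, pulling through oxygen with a weaker hand. The two aryl groups should pull only a little. The forecaster argued that a meta chlorine would act almost purely inductively, and that a para bromine would partly offset its pull by donation into the ring. The 3-chlorophenyl member should therefore have the lower barrier of those two.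

A sceptic first asks what the energies are counted from: unless the sentence names something else, read every energy as electronic energy at ωB97M-V/def2-TZVP on geometries from B3LYP-D3(BJ)/def2-SVP in the gas phase and every barrier as measured from the separated molecules. The members are compared by their endo transition states, and the exo ones are left out.

Now the barriers. The blind forecast that the barriers would rise in the order the fluoro member, the ethoxy member, the 3-chlorophenyl member and the 4-bromophenyl member holds as far as the calculation tells them apart: in rising order of the barrier in electronic energy above the separated molecules at ωB97M-V/def2-TZVP//B3LYP-D3(BJ)/def2-SVP in the gas phase: the fluoro member, 23.9 kcal/mol; the ethoxy member, 25.2 kcal/mol; the 3-chlorophenyl member, 27.0 kcal/mol, and the 4-bromophenyl member, 27.0 kcal/mol, about the same. The series spans a range of 3.1 kcal/mol between the lowest and the highest value of the barrier in electronic energy above the separated molecules at ωB97M-V/def2-TZVP//B3LYP-D3(BJ)/def2-SVP in the gas phase in the series.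

What does closing the ring deliver in each case? The calculation gives a reaction energy for the fluoro member of -29.1 kcal/mol in electronic energy between the separate, relaxed molecules of the two sides at ωB97M-V/def2-TZVP//B3LYP-D3(BJ)/def2-SVP in the gas phase. Beside it stands a reaction energy for the 4-bromophenyl member of -28.1 kcal/mol in electronic energy between the separate, relaxed molecules of the two sides at ωB97M-V/def2-TZVP//B3LYP-D3(BJ)/def2-SVP in the gas phase. Then comes a reaction energy for the ethoxy member of -26.8 kcal/mol in electronic energy between the separate, relaxed molecules of the two sides at ωB97M-V/def2-TZVP//B3LYP-D3(BJ)/def2-SVP in the gas phase. The set is completed by a reaction energy for the 3-chlorophenyl member of -28.0 kcal/mol in electronic energy between the separate, relaxed molecules of the two sides at ωB97M-V/def2-TZVP//B3LYP-D3(BJ)/def2-SVP in the gas phase.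

Does the reaction energy go along with the barrier here?

Among the four members, in two of the four pairs that differ in both, the lower barrier in electronic energy above the separated molecules at ωB97M-V/def2-TZVP//B3LYP-D3(BJ)/def2-SVP in the gas phase goes with the lower reaction energy between the separate, relaxed molecules of the two sides, in the other two with the higher: the two do not go one way together; in one further pair the barrier differs though the reaction energy does not.

Next come the two new bonds at the saddle points. How long are they there? The optimised structures show lengths of 1.97 Å for C1-C9 and 2.14 Å for C2-O7 at the transition state of the fluoro member, and lengths of 1.96 Å for C1-C9 and 2.10 Å for C2-O7 at the transition state of the 4-bromophenyl member. Beside these stand lengths of 1.96 Å for C1-C9 and 2.11 Å for C2-O7 at the transition state of the ethoxy member, and lengths of 1.96 Å for C1-C9 and 2.10 Å for C2-O7 at the transition state of the 3-chlorophenyl member.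

A distance still leaves a question open, and the next thing to know is the bond order: the bond orders are of Wiberg's kind, in the IAO basis, at B3LYP-D3(BJ)/def2-SVP. What share of the way has each new bond covered? C1-C9 has covered 50% of the way to its product bond order at the transition state of the fluoro member, and C2-O7 has covered 31% of the way to its product bond order. C1-C9 has covered 52% of the way to its product bond order at the transition state of the 4-bromophenyl member, while C2-O7 has covered 33% of the way to its product bond order. Next, C1-C9 has covered 51% of the way to its product bond order at the transition state of the ethoxy member, and C2-O7 has covered 33% of the way to its product bond order. Then C1-C9 has covered 52% of the way to its product bond order at the transition state of the 3-chlorophenyl member, and C2-O7 has covered 33% of the way to its product bond order.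

Where does each saddle point sit on its path? The transition state is central in all four members.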